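The bonds to make and break in `CCC(=O)[c:9]1[c:1]([O:4][CH2:3][CH:8]=[CH2:11])cc[cH:6][cH:10]1>>CCC(=O)[C@@:9]1([CH2:11][CH:8]=[CH2:3])[C:1](=[O:4])C=C[CH:6]=[CH:10]1` are C9-C11 and O4-C3. C9-C11 forms and O4-C3 breaks. In the reactant `[CH2:11]=[CH:8][CH2:3][O:4][c:1]1cc[cH:6][cH:10][c:9]1C(=O)CC`, O4 links the ring carbon C1 to the methylene carbon C3 of an allyl chain, whose other end is the terminal methylene C11, with C8 between them. C9 is a ring neighbour of C1 and carries the propanoyl group. In the product `[CH2:3]=[CH:8][CH2:11][C@@:9]1(C(=O)CC)[CH:10]=[CH:6]C=C[C:1]1=[O:4]`, C9 carries both the propanoyl group and the allyl chain, now bound through C11. The six-membered carbon ring remains, drawn as a ring ketone with two carbon-carbon double bonds.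

The drawing changes other bonds in the same step. C1-O4 rises to a double bond and C3-C8 rises to a double bond, while C8-C11 drops to a single bond. In the ring, C9-C1 and C10-C9 each drop to a single bond, and C6-C10 rises to a double bond. As drawn, from left to right, this step is a Claisen-type [3,3]-sigmatropic rearrangement of an allyl vinyl or allyl aryl ether, sulfide or amine. At the saddle point, six of the eight labelled atoms form a ring in the shape of a boat, and a bond that changes lies outside that ring.

The saddle point and the minima on both sides were optimised at B3LYP-D3(BJ)/def2-SVP; every other level in this comparison is a single point on those geometries. How high is the barrier at the geometry's own level? What number does each of the other levels give for it? And what does each level give for the reaction energy?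

What follows is electronic energy at B3LYP-D3(BJ)/def2-SVP in the gas phase, with each barrier counted from the reactant at its lowest located minimum, wherever nothing else is named. The calculation assigns the step a barrier that comes to 36.3 kcal/mol above the reactant at its lowest located minimum, in electronic energy at B3LYP-D3(BJ)/def2-SVP in the gas phase. The first single point, with another basis set, brings a barrier that comes to 34.9 kcal/mol above the reactant at its lowest located minimum, in electronic energy at B3LYP-D3(BJ)/6-31G(d)//B3LYP-D3(BJ)/def2-SVP in the gas phase. The next basis set brings a barrier that comes to 33.9 kcal/mol above the reactant at its lowest located minimum, in electronic energy at B3LYP-D3(BJ)/def2-TZVP//B3LYP-D3(BJ)/def2-SVP in the gas phase. The remaining level, with a functional and a basis set of its own, brings a barrier that comes to 42.5 kcal/mol above the reactant at its lowest located minimum, in electronic energy at M06-2X/6-311+G(d,p)//B3LYP-D3(BJ)/def2-SVP in the gas phase.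

Now the other end of the path, the product. The geometry's own level assigns a reaction energy that comes to 13.6 kcal/mol between the reactant and the product, each at its lowest located minimum, in electronic energy at B3LYP-D3(BJ)/def2-SVP in the gas phase. In the same order of levels, there is next a reaction energy that comes to 12.8 kcal/mol between the reactant and the product, each at its lowest located minimum, in electronic energy at B3LYP-D3(BJ)/6-31G(d)//B3LYP-D3(BJ)/def2-SVP in the gas phase. Then comes a reaction energy that comes to 12.2 kcal/mol between the reactant and the product, each at its lowest located minimum, in electronic energy at B3LYP-D3(BJ)/def2-TZVP//B3LYP-D3(BJ)/def2-SVP in the gas phase. The remaining level assigns a reaction energy that comes to 11.8 kcal/mol between the reactant and the product, each at its lowest located minimum, in electronic energy at M06-2X/6-311+G(d,p)//B3LYP-D3(BJ)/def2-SVP in the gas phase.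

How large is each shift of the barrier, taken against the level of the geometry? Set against B3LYP-D3(BJ)/def2-SVP, B3LYP-D3(BJ)/6-31G(d)//B3LYP-D3(BJ)/def2-SVP lowers the barrier, counted from the reactant at its lowest located minimum, by 1.4 kcal/mol; both barriers are in electronic energy in the gas phase. Set against B3LYP-D3(BJ)/def2-SVP, B3LYP-D3(BJ)/def2-TZVP//B3LYP-D3(BJ)/def2-SVP lowers the barrier, counted from the reactant at its lowest located minimum, by 2.4 kcal/mol; both barriers are in electronic energy in the gas phase. Set against B3LYP-D3(BJ)/def2-SVP, M06-2X/6-311+G(d,p)//B3LYP-D3(BJ)/def2-SVP raises the barrier, counted from the reactant at its lowest located minimum, by 6.2 kcal/mol; both barriers are in electronic energy in the gas phase.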